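In `CC(C)(c1cccc(C(F)(F)F)c1)[CH:7]=[O+:9][BH3-:8]>>CC(C)(c1cccc(C(F)(F)F)c1)[CH2:7][O:9][BH2:8]`, one bond has to be made, H8-C7, and one has to be broken, B8-H8, as the hydrogen H8 passes from boron to carbon within a single molecule. The reactant is the adduct of borane with an aldehyde: the carbonyl oxygen O9 is joined to the boron B8 and to the carbonyl carbon C7. As drawn, C7-O9 is a double bond, O9 carries a formal positive charge and B8 a formal negative charge. B8 bears three hydrogens, H8 among them, and the boron holds no other group apart from O9. C7 bears one hydrogen and is joined to a saturated carbon that carries two methyl groups and an aromatic ring. That saturated carbon bears no hydrogen. The six-membered ring holds a trifluoromethyl group in the meta position to the saturated carbon, and its remaining free positions bear hydrogens. In the product, an alkoxyborane with no formal charges, C7-O9 drops to a single bond, C7 bears two hydrogens and B8 bears two. This reaction's class has a card (a summary in numbers, counted over reactions of one class), which rests on 31 reactions of our own computing; each is, as drawn, a hydride shift from boron to carbon in the Lewis adduct of a borane and a carbonyl compound; all of them start from the adduct of an aldehyde whose formyl group stands on an aromatic ring, a propanal or 2-methylpropanal with an aromatic ring at position 2, or a ketone with an aromatic ring and a saturated carbon on its carbonyl carbon, and borane or dimethylborane, and have their barrier counted from that adduct, not from the free reactants; they have 13 to 18 non-hydrogen atoms in all. Electronic energies throughout, at ωB97M-V/def2-TZVP//B3LYP-D3(BJ)/def2-SVP in the gas phase; barriers are measured from the minimum at the reactant end of the path. Eight of ten barriers of the card lie between 10.1 kcal/mol and 13.5 kcal/mol; the median is 13.2 kcal/mol. The card checks itself: one member is left out and estimated by the median of the rest, and so each in turn; the mean miss is 1.3 kcal/mol, and 71% of the members are met within two kcal/mol. The other members' median gives this reaction 13.1 kcal/mol. This reaction's calculated barrier is 13.4 kcal/mol. Among the card's barriers this one lies at the upper edge of the span that holds eight of ten, within 0.1 kcal/mol of that end. The estimate missed by 0.3 kcal/mol, too low; that is smaller than the card's mean error of 1.3 kcal/mol. At the saddle point, for H8-C7 eight of ten of the card's reactions have 1.93 Å to 2.16 Å, the card estimates 2.06 Å, and the calculation gives 2.09 Å; for B8-H8 eight of ten of the card's reactions have 1.24 Å to 1.26 Å, the card estimates 1.24 Å, and the calculation gives 1.24 Å.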